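Read the groups off the drawn step: `COC(=O)C[C:6]#[N+:1][S-:2].FC(F)(F)[N:9]=[CH2:7]>>COC(=O)C[C:6]1=[N:1][S:2][N:9](C(F)(F)F)[CH2:7]1`.

In the first molecule, C6 carries a methylene group that leads on to the ester group, and C6 is triple bonded to N1. N1 bears the positive formal charge and is joined to S2, which bears the negative formal charge and stands at the end of the chain. In the second molecule, C7 is a bare methylene end, double bonded to N9, and N9 carries the trifluoromethyl group.

Which bonds must change to reach the right-hand side? C6 meets C7, so C6-C7 forms. S2 meets N9, and S2-N9 forms. C7-N9 drops to a single bond. The product holds a five-membered ring, with C6, N1, S2, N9 and C7 in that order around it, and C6 and N1 share a double bond in that ring. The ester arm stays on C6, the trifluoromethyl group stays on N9, and neither formal charge remains.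

As drawn, from left to right, this step is a 1,3-dipolar cycloaddition of a nitrile sulfide to an imine.

This way round is one of two ways in which these two partners could add; calculation alone does not settle which way such partners take in an experiment.

Where does the geometry come from? The saddle point and the minima on both sides of it were optimised at B3LYP-D3(BJ)/def2-SVP, and each other level here is a single point on those geometries. How high is the barrier at each level, and how far does it differ from one level to the next? How far does the reaction energy differ?

Unless the sentence names something else, read every energy as electronic energy at B3LYP-D3(BJ)/def2-SVP in the gas phase and every barrier as measured from the separated molecules.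

Take the shifts from the geometry's own level. For the first of the other two levels, in electronic energy in the gas phase, the change from B3LYP-D3(BJ)/def2-SVP to B3LYP/6-31G(d)//B3LYP-D3(BJ)/def2-SVP raises the barrier, counted from the separated molecules, by 9.9 kcal/mol. For the second, in electronic energy in the gas phase, the change from B3LYP-D3(BJ)/def2-SVP to PBE0-D3(BJ)/def2-SVP//B3LYP-D3(BJ)/def2-SVP moves the barrier, counted from the separated molecules, by 0.2 kcal/mol: the two values count as about the same.

What, then, are the barriers themselves? For this one saddle point, the barrier in electronic energy above the separated molecules in the gas phase, always with the saddle point and the minima on both sides as optimised at B3LYP-D3(BJ)/def2-SVP, comes to 4.0 kcal/mol at B3LYP-D3(BJ)/def2-SVP, 13.9 kcal/mol at B3LYP/6-31G(d) and 3.8 kcal/mol at PBE0-D3(BJ)/def2-SVP.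

Now the two ends of the path, the separate molecules and the closed ring. The calculation has a -35.7 kcal/mol reaction energy at B3LYP-D3(BJ)/def2-SVP in the gas phase, in electronic energy, between the separate, relaxed molecules of the two sides. Next comes a -27.0 kcal/mol reaction energy at B3LYP/6-31G(d)//B3LYP-D3(BJ)/def2-SVP in the gas phase, in electronic energy, between the separate, relaxed molecules of the two sides. The last entry is a -44.0 kcal/mol reaction energy at PBE0-D3(BJ)/def2-SVP//B3LYP-D3(BJ)/def2-SVP in the gas phase, in electronic energy, between the separate, relaxed molecules of the two sides.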